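The ring of atoms in which the bonds change is drawn in this reaction, `COC(=O)CC[N+:4]([B-:9](F)(F)[CH2:5][CH:7]=[CH2:6])=[CH2:1]>>COC(=O)CC[N:4]([B:9](F)F)[CH2:1][CH2:6][CH:7]=[CH2:5]`, and its six members are C1, N4, B9, C5, C7 and C6. As drawn, from left to right, this step is a transfer of the allyl group from boron to the imine carbon within the adduct of an allylborane with an imine, over a ring of six, giving an aminoborane. The reactant, `[CH2:6]=[CH:7][CH2:5][B-:9](F)(F)[N+:4](=[CH2:1])CCC(=O)OC`, is one neutral molecule with two formal charges, positive on N4 and negative on B9. Its N4-C1 double bond ends in a methylene carbon, C1. On B9 stand two fluorine atoms and the allyl group, bound through C5, with its double bond between C7 and C6 and its methylene end at C6. Outside the ring, N4 carries a two-carbon chain that ends in the methyl ester group. The product, `[CH2:5]=[CH:7][CH2:6][CH2:1][N:4](CCC(=O)OC)[B:9](F)F`, is one molecule with no formal charge on any atom. Its new bond is C6-C1, between the methylene end of the allyl group and the imine carbon of the reactant. The bond that is gone is C5-B9, which held the allyl group on boron. C6-C7 drops to a single bond, C7-C5 rises to a double bond, and N4-C1 drops to a single bond. C1, C6, C7 and C5 make up a chain on N4, with C5 as its methylene end. B9 is four-coordinate on the reactant side and three-coordinate on the product side. A single level serves throughout, B3LYP-D3(BJ)/def2-SVP in the gas phase, for geometries and harmonic frequencies too; throughout this class one molecule becomes another; each reaction energy is the difference between the reactant and the product, each at its lowest located minimum: what the product side has, less what the reactant side has. The correction of this step is +1.7 kcal/mol: its reaction energy is -21.9 kcal/mol in electronic energy and -20.2 kcal/mol with zero-point energy. Every vibration keeps some energy even at absolute zero, its zero-point energy, and the correction is the change of that energy; as many molecules leave as entered, and what changes is how stiff the vibrations are. Class aside, over 17,607 computed steps in which one molecule becomes another, none larger than 26 non-hydrogen atoms, the corrections centre on a median of 0.0 kcal/mol, with four in five between -0.9 kcal/mol and +1.9 kcal/mol; where no class is known, the rule by the count of molecules adds nothing to the electronic reaction energy; keep a margin of 1.9 kcal/mol. +1.8 kcal/mol is the median correction of 192 counted steps of this one class; four in five of them lie from +1.5 kcal/mol to +2.1 kcal/mol; the step told here stands inside that range. With the class known, add 1.8 kcal/mol to a further step's electronic reaction energy to get the one with zero-point energy, with a margin of 0.3 kcal/mol, and at least four in five of the counted corrections lie that near the median; it is the correction's spread that the margin measures: how accurate the reaction energy is at this level is another matter. On this step the rule by the count of molecules adds nothing: -21.9 kcal/mol against -20.2 kcal/mol computed, 1.7 kcal/mol apart, inside the count's margin of 1.9 kcal/mol. Worked with the class's median, -21.9 kcal/mol plus 1.8 kcal/mol comes to -20.1 kcal/mol, which lies 0.1 kcal/mol from the computed -20.2 kcal/mol, inside the class's margin of 0.3 kcal/mol; the nearer estimate is the class's.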